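The forecaster's first thought on seeing `FC(F)(F)[C:3]#[N+:2][O-:6].COC[C:1]#[CH:7]>>COC[c:1]1[c:3](C(F)(F)F)[n:2][o:6][cH:7]1` was that the two molecules should join in one pass and close a ring of five atoms. The step drawn here, read from left to right, is a 1,3-dipolar cycloaddition of a nitrile oxide to an alkyne. Partner A is `[O-:6][N+:2]#[C:3]C(F)(F)F`, which bears N2, C3 and O6, and partner B is `[CH:7]#[C:1]COC`, which bears C1 and C7.

Let us read the drawing slowly before we go on. In partner A the chain runs from O6 through N2 to C3, and C3 carries the trifluoromethyl group. O6 carries the formal negative charge and N2 the formal positive one. In partner B the triple bond joins C1 to C7. C1 carries the methoxymethyl arm, and C7 is the terminal carbon with its hydrogen. Two bonds form on the board, C3-C1 and O6-C7, and no bond breaks in the drawing. In the product the atoms C1, C3, N2, O6 and C7 make up the ring, with the trifluoromethyl group and the arm on neighbouring ring carbons.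

We stay with the forecaster's thinking for a moment. The forecaster reasoned that nothing breaks, so the step should release a great deal of energy. To the forecaster, the trifluoromethyl group would pull electron density out of partner A, and that pull should make it a good acceptor toward the alkyne. The methoxymethyl arm was thought to be a weak donor at best. The forecaster reasoned that joining C3 to the substituted carbon C1 should cost a little against the other orientation. The forecaster concluded that the barrier should come out somewhat raised by that cost.

Then come the lengths. The forecaster expected C3-C1 to be the more advanced of the two forming bonds, since the two carbon ends should overlap better. It reasoned that O6-C7 should trail, because the oxygen end would carry the negative charge and engage later. The forecaster pictured the two lengths as clearly unequal, with the carbon-oxygen one the longer. It assumed that the strong release of energy should leave both distances away from their final values. The partners should bend only modestly. The forecaster concluded that the transition state should be early.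

Now we open the calculation and go bond by bond, starting at the saddle point. The optimised structure has C3-C1 at 2.24 Å at the transition state. The forecast of 2.20 Å for C3-C1 turned out 0.04 Å too short, which counts as a hit. At the other forming bond we read O6-C7 at 2.39 Å. The forecast of 2.45 Å for O6-C7 turned out 0.06 Å too long, which counts as a hit. The finished ring has C3-C1 at 1.43 Å at the product end of the path and O6-C7 at 1.35 Å.

We go back to the saddle point for one more question. Bond orders are Wiberg bond orders in the IAO basis, at B3LYP-D3(BJ)/def2-SVP. How far have the bonds come? The forming pair shows C3-C1 with a bond order of 0.26 at the transition state and O6-C7 with a bond order of 0.19. Among the bonds already present in the partners stand N2-O6 with a bond order of 1.48, C3-N2 with a bond order of 2.10 and C1-C7 with a bond order of 2.61. C3-C1 stands at 21% of its change in bond order, and O6-C7 stands at 16% of its change in bond order. On average the two forming bonds stand at 19% of their change in bond order. The blind forecast that the transition state would be early holds: the transition state is early.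

That leaves the energies, and we take them one at a time. Unless the sentence names something else, read every energy as electronic energy with zero-point energy at ωB97M-V/def2-TZVP on geometries from B3LYP-D3(BJ)/def2-SVP in the gas phase and every barrier as measured from the separated molecules. We begin with the orbitals of the separate partners. Partner A has the HOMO of partner A at -8.3 eV at B3LYP-D3(BJ)/def2-SVP and the LUMO of partner A at -0.9 eV at B3LYP-D3(BJ)/def2-SVP. Partner B has the HOMO of partner B at -7.4 eV at B3LYP-D3(BJ)/def2-SVP and the LUMO of partner B at 0.6 eV at B3LYP-D3(BJ)/def2-SVP. The gap from the HOMO of partner B to the LUMO of partner A at B3LYP-D3(BJ)/def2-SVP, 6.5 eV, is smaller than the gap from the HOMO of partner A to the LUMO of partner B at B3LYP-D3(BJ)/def2-SVP, 8.9 eV.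

Across the whole step the calculation gives a -86.8 kcal/mol reaction energy between the separate, relaxed molecules of the two sides, in electronic energy with zero-point energy at ωB97M-V/def2-TZVP//B3LYP-D3(BJ)/def2-SVP in the gas phase. What does it cost to get to the saddle point? The bill opens with 16.4 kcal/mol of electronic energy to distort partner A into its transition-state shape at B3LYP-D3(BJ)/def2-SVP in the gas phase. Partner B needs 5.2 kcal/mol of electronic energy to distort partner B into its transition-state shape at B3LYP-D3(BJ)/def2-SVP in the gas phase. The distorted partners then meet with an electronic interaction energy of -13.9 kcal/mol between the two distorted partners at the transition state at B3LYP-D3(BJ)/def2-SVP in the gas phase. The 16.4 kcal/mol of electronic energy to distort partner A, the 5.2 kcal/mol of electronic energy to distort partner B and the electronic interaction energy of -13.9 kcal/mol between them add up to the barrier of 7.7 kcal/mol in electronic energy above the separated molecules at B3LYP-D3(BJ)/def2-SVP in the gas phase.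

Last on the board stands a barrier that comes to 13.3 kcal/mol above the separated molecules, in electronic energy with zero-point energy at ωB97M-V/def2-TZVP//B3LYP-D3(BJ)/def2-SVP in the gas phase. The blind forecast of 12.0 kcal/mol for the barrier in electronic energy with zero-point energy above the separated molecules at ωB97M-V/def2-TZVP//B3LYP-D3(BJ)/def2-SVP in the gas phase turned out 1.3 kcal/mol too low, which counts as a hit.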